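What sits on the reacting atoms? In `O=[C:3]=[CH2:4]` the central carbon C3 bears an oxygen and a double bond to the methylene end C4. In `FC=[C:6]=[O:1]` the central carbon C6 bears O1, and its other neighbour is a carbon carrying one fluorine. The step as drawn is `O=[C:3]=[CH2:4].FC=[C:6]=[O:1]>>O=[C:3]1[CH2:4]/[C:6](=C/F)[O:1]1`.

As drawn, from left to right, this step is a [2+2] cycloaddition of two ketenes to a 4-alkylidene beta-lactone (the diketene type).

Which bonds change? C4-C6 and C3-O1 are the new bonds. C4-C3 drops to a single bond, and C6-O1 drops to a single bond. The product is drawn with a four-membered ring. The fluorine-bearing carbon stays outside that ring on a double bond to C6, and C3 keeps its other oxygen as a carbonyl.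

How high should the barrier be? The forecaster reasoned that the methylene carbon C4 would attack the central carbon C6 first and that C3-O1 would close afterwards. It expected the fluorine to make C6 more electrophilic and to help that first bond. It thought that closing a four-membered ring while two cumulenes lose double-bond character would still carry an intrinsic barrier.

What should the step release? The forecaster reasoned that two pi bonds of the cumulenes would be traded for two sigma bonds, a lactone carbonyl and an enol ester. It expected energy to be released despite the cost of the four-membered ring.

Now to the calculation. Energies are given in electronic energy at ωB97M-V/def2-TZVP//B3LYP-D3(BJ)/def2-SVP in the gas phase, unless something else is named, and a barrier is counted from the separated molecules. The saddle point of this step gives a barrier in electronic energy above the separated molecules at ωB97M-V/def2-TZVP//B3LYP-D3(BJ)/def2-SVP in the gas phase that comes to 12.1 kcal/mol. On the height of the climb, the blind forecast of 28.0 kcal/mol for the barrier in electronic energy above the separated molecules at ωB97M-V/def2-TZVP//B3LYP-D3(BJ)/def2-SVP in the gas phase lies 15.9 kcal/mol over the calculated value.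

What happens when only the level of theory is varied? On the geometries optimised at B3LYP-D3(BJ)/def2-SVP, the saddle point's and those of the minima on both sides, the barrier in electronic energy above the separated molecules in the gas phase comes to 10.7 kcal/mol at B3LYP-D3(BJ)/def2-SVP, 12.4 kcal/mol at B3LYP/6-31G(d), 7.3 kcal/mol at PBE0-D3(BJ)/def2-SVP, 6.7 kcal/mol at PBE0-D3(BJ)/def2-TZVP and 12.1 kcal/mol at ωB97M-V/def2-TZVP. Taking the shifts one at a time, going from B3LYP-D3(BJ)/def2-SVP to B3LYP/6-31G(d)//B3LYP-D3(BJ)/def2-SVP, in electronic energy in the gas phase, raises the barrier, counted from the separated molecules, by 1.7 kcal/mol. Going from B3LYP-D3(BJ)/def2-SVP to PBE0-D3(BJ)/def2-SVP//B3LYP-D3(BJ)/def2-SVP, in electronic energy in the gas phase, lowers the barrier, counted from the separated molecules, by 3.4 kcal/mol, and going from B3LYP-D3(BJ)/def2-SVP to PBE0-D3(BJ)/def2-TZVP//B3LYP-D3(BJ)/def2-SVP, in electronic energy in the gas phase, lowers the barrier, counted from the separated molecules, by 4.0 kcal/mol.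

And the surrounding medium? Going from the gas phase to a conductor-like polarizable continuum model of toluene at B3LYP-D3(BJ)/def2-SVP, in electronic energy, lowers the barrier, counted from the separated molecules, by 4.4 kcal/mol, and going from the gas phase to the SMD (solvation model based on density) continuum model of toluene at B3LYP-D3(BJ)/def2-SVP, in electronic energy, lowers the barrier, counted from the separated molecules, by 4.6 kcal/mol. Going from the gas phase to a conductor-like polarizable continuum model of acetonitrile at B3LYP-D3(BJ)/def2-SVP, in electronic energy, lowers the barrier, counted from the separated molecules, by 8.6 kcal/mol, and going from the gas phase to the SMD (solvation model based on density) continuum model of acetonitrile at B3LYP-D3(BJ)/def2-SVP, in electronic energy, lowers the barrier, counted from the separated molecules, by 9.5 kcal/mol.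

Where does the step lead? The path ends with a reaction energy in electronic energy between the minima at the two ends of the path at ωB97M-V/def2-TZVP//B3LYP-D3(BJ)/def2-SVP in the gas phase that comes to -35.8 kcal/mol. Beside it stands a reaction energy in electronic energy between the minima at the two ends of the path at B3LYP-D3(BJ)/def2-SVP in the gas phase that comes to -35.0 kcal/mol. A third figure is a reaction energy in electronic energy between the separate, relaxed molecules of the two sides at ωB97M-V/def2-TZVP//B3LYP-D3(BJ)/def2-SVP in the gas phase that comes to -38.1 kcal/mol. The blind forecast of -22.0 kcal/mol for the reaction energy in electronic energy between the separate, relaxed molecules of the two sides at ωB97M-V/def2-TZVP//B3LYP-D3(BJ)/def2-SVP in the gas phase lies 16.1 kcal/mol over the calculated value.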